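Question: for the step `Clc1ccc[n:4]c1.Clc1ccc([C:8](=[O:3])[O:5][OH:1])cc1>>Clc1ccc[n+:4]([O-:1])c1.Clc1ccc([C:8]([OH:3])=[O:5])cc1`, how high is the barrier, and what number does each level of theory give on one set of optimised structures?

Two bonds form, N4-O1 and H1-O3, and two bonds break, O1-H1 and O1-O5. O1 leaves O5 and ends up on the ring nitrogen N4, which carries a formal plus charge in the product, while O1 carries the formal minus charge. H1 leaves O1 and ends up on O3, the oxygen drawn with the double bond in the reactant. At C8, O5-C8 rises to a double bond and C8-O3 drops to a single bond. Both chlorine atoms stay on their rings as drawn.

The step drawn here, read from left to right, is an oxidation of a pyridine at nitrogen to its N-oxide by a peracid.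

The saddle point and the minima on both sides were optimised at B3LYP-D3(BJ)/def2-SVP, and every other level here is a single point on those structures. How high does the saddle point lie above the separated molecules? What does each of the other levels give for the same structures? And how far does each of those barriers stand from the value at the level of the geometry?

Read every energy as electronic energy at B3LYP-D3(BJ)/def2-SVP in the gas phase unless the sentence names something else, and every barrier as measured from the separated molecules. The starting value for this step is a barrier above the separated molecules, in electronic energy at B3LYP-D3(BJ)/def2-SVP in the gas phase that comes to 12.1 kcal/mol. The first of the single points brings a barrier above the separated molecules, in electronic energy at B3LYP/6-31G(d)//B3LYP-D3(BJ)/def2-SVP in the gas phase that comes to 14.8 kcal/mol. The next one delivers a barrier above the separated molecules, in electronic energy at B3LYP/def2-SVP//B3LYP-D3(BJ)/def2-SVP in the gas phase that comes to 14.9 kcal/mol. Then the series moves to a new basis set, with a barrier above the separated molecules, in electronic energy at B3LYP-D3(BJ)/def2-TZVP//B3LYP-D3(BJ)/def2-SVP in the gas phase that comes to 13.7 kcal/mol. A change of name in the functional part comes next, and the calculation yields a barrier above the separated molecules, in electronic energy at PBE0-D3(BJ)/def2-SVP//B3LYP-D3(BJ)/def2-SVP in the gas phase that comes to 15.4 kcal/mol. The series closes with a barrier above the separated molecules, in electronic energy at ωB97X-D/def2-SVP//B3LYP-D3(BJ)/def2-SVP in the gas phase that comes to 20.1 kcal/mol.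

Now the energy of the whole step. The optimised structures give a -25.5 kcal/mol reaction energy between the separate, relaxed molecules of the two sides, in electronic energy at B3LYP-D3(BJ)/def2-SVP in the gas phase. The first single point brings a -21.9 kcal/mol reaction energy between the separate, relaxed molecules of the two sides, in electronic energy at B3LYP/6-31G(d)//B3LYP-D3(BJ)/def2-SVP in the gas phase. The second delivers a -25.2 kcal/mol reaction energy between the separate, relaxed molecules of the two sides, in electronic energy at B3LYP/def2-SVP//B3LYP-D3(BJ)/def2-SVP in the gas phase. The third yields a -24.5 kcal/mol reaction energy between the separate, relaxed molecules of the two sides, in electronic energy at B3LYP-D3(BJ)/def2-TZVP//B3LYP-D3(BJ)/def2-SVP in the gas phase. The fourth shows a -27.4 kcal/mol reaction energy between the separate, relaxed molecules of the two sides, in electronic energy at PBE0-D3(BJ)/def2-SVP//B3LYP-D3(BJ)/def2-SVP in the gas phase. The fifth closes the series with a -25.8 kcal/mol reaction energy between the separate, relaxed molecules of the two sides, in electronic energy at ωB97X-D/def2-SVP//B3LYP-D3(BJ)/def2-SVP in the gas phase.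

Now each barrier against the value at the level of the geometry, in the same sequence. For the first single point, in electronic energy in the gas phase, the change from B3LYP-D3(BJ)/def2-SVP to B3LYP/6-31G(d)//B3LYP-D3(BJ)/def2-SVP raises the barrier, counted from the separated molecules, by 2.7 kcal/mol. For the second, in electronic energy in the gas phase, the change from B3LYP-D3(BJ)/def2-SVP to B3LYP/def2-SVP//B3LYP-D3(BJ)/def2-SVP raises the barrier, counted from the separated molecules, by 2.8 kcal/mol. For the third, in electronic energy in the gas phase, the change from B3LYP-D3(BJ)/def2-SVP to B3LYP-D3(BJ)/def2-TZVP//B3LYP-D3(BJ)/def2-SVP raises the barrier, counted from the separated molecules, by 1.6 kcal/mol. For the fourth, in electronic energy in the gas phase, the change from B3LYP-D3(BJ)/def2-SVP to PBE0-D3(BJ)/def2-SVP//B3LYP-D3(BJ)/def2-SVP raises the barrier, counted from the separated molecules, by 3.3 kcal/mol. For the fifth, in electronic energy in the gas phase, the change from B3LYP-D3(BJ)/def2-SVP to ωB97X-D/def2-SVP//B3LYP-D3(BJ)/def2-SVP raises the barrier, counted from the separated molecules, by 8.0 kcal/mol.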